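The bonds that have to be made and changed carry their atom labels in the reaction as drawn: `O=[C:3]=[CH:7]F.C[C:1]1=[CH:2]C1>>C[C@:1]12C[C@H:2]1[C:3](=O)[C@@H:7]2F`. The step drawn here, read from left to right, is a [2+2] cycloaddition of a ketene with an alkene to a cyclobutanone.

Start with the new bonds: C7-C1 forms and C3-C2 forms. Those are the only two new bonds. Nothing is cut outright, no atom leaves, and every atom of both starting molecules ends up in the one product. The two existing double bonds pay for this: C7-C3 drops to a single bond, and C2-C1 drops to a single bond.

The ketene is `O=[C:3]=[CH:7]F`. Its C3 is the central carbon, double-bonded to oxygen on one side and to C7 on the other, and it carries no hydrogen. C7 carries one fluorine and one hydrogen, so the fluorine stands directly on a reacting atom.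

The alkene is `C[C:1]1=[CH:2]C1`, a cyclopropene. C1 and C2 are the two doubly bonded carbons of a three-membered ring, and a methylene carbon closes that ring. C1 carries a methyl group and C2 carries a hydrogen. The two ends of this double bond differ, and so do the two ends of the carbon-carbon double bond of the ketene, which means the pairing of the ends matters. As drawn, C7, with its fluorine, joins C1, with its methyl group, and C3 joins C2, the carbon with the hydrogen.

The product is `C[C@:1]12C[C@H:2]1[C:3](=O)[C@@H:7]2F`. Read round the new ring: C1, C2, C3, C7 and back to C1, which makes a four-membered ring, the cyclobutanone. C3 keeps its carbon-oxygen double bond and is now a ketone carbon flanked by C2 and C7. The three-membered ring stays in place, with the methylene carbon still bridging C1 and C2, so that ring shares the C2-C1 bond with the new four-membered ring. C1 now has four carbon neighbours: the methyl carbon, the methylene carbon, C2 and C7. The drawn product has a defined configuration at C1, C2 and C7.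

A bond's progress is the share made of its change in Wiberg bond order from end to end of the path; the energies, electronic, in the gas phase, at B3LYP-D3(BJ)/def2-SVP, count from the complex of the two partners. 7.2 kcal/mol is the barrier, -60.0 kcal/mol the reaction energy. The saddle point has C7-C1 at 2.74 Å (bond order 0.13) and C3-C2 at 1.95 Å (bond order 0.38). 25%: so far, on the mean, the two forming bonds have come at the saddle point; over 53 steps of the class, computed alike, the median is 41%, and the middle eight tenths run from 26% to 49%: this step lies at the lower edge of that span. These steps split at their median reaction energy, -28.4 kcal/mol: the more downhill half has its saddle points at a median of 30%, the other half at 47%: in this class the bonds have come less far at the saddle points of the more downhill steps; this step is of the more downhill half. Three classes computed alike, in the order of their median reaction energies, each with that median and with the median of how far the bonds have come at its saddle points: a 1,3-dipolar cycloaddition of an azomethine imine to an alkyne, 57 steps: -58.7 kcal/mol, 24%; this step's class, 53 steps: -28.4 kcal/mol, 41%; a Chugaev elimination, 42 steps: +2.6 kcal/mol, 45%. In 0 of every 100 steps of this step's class the bond that stands in C7-C1's place is further along at the saddle point than the one in C3-C2's, in 100 the other way round; in 0 the two are level or no call can be made; in this step C3-C2 is the further along.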